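In `[N-:9]=[N+:6]=[N:8]c1ccc(Cl)cc1` the azide group hangs on a benzene ring that carries chlorine at the para position: N8 is the nitrogen bonded to the ring, N6 the central one with the formal positive charge, N9 the terminal one with the formal negative charge. In `[CH2:1]=[C:7](C)C` the double bond C1-C7 joins a methylene end, C1, to a carbon, C7, that bears two methyl groups. The product `C[C:7]1(C)[CH2:1][N:8](c2ccc(Cl)cc2)[N:6]=[N:9]1` is a ring of five atoms. N8-C1 forms and N9-C7 forms, and C1-C7 and N6-N8 each drop to a single bond.

The forecaster reasoned that the two methyl groups make the alkene the electron-rich partner and that the chlorine helps the azide only weakly as its counterpart. It judged the electronic pairing of the two partners to be moderate, so the barrier should be that of an ordinary uncatalysed addition of an azide to a plain alkene. For the reaction energy the forecaster argued that two pi bonds are traded for two sigma bonds in an unstrained ring. It expected a clear release of energy, and it thought the release would be damped by the stabilisation that the azide gives up.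

A height needs a convention: barriers are counted from the separated molecules; unless something else is named they are given in electronic energy, in the gas phase, at ωB97M-V/def2-TZVP//B3LYP-D3(BJ)/def2-SVP. On that footing the saddle point stands as a 21.2 kcal/mol barrier in electronic energy above the separated molecules at ωB97M-V/def2-TZVP//B3LYP-D3(BJ)/def2-SVP in the gas phase. On the height of the climb, the blind forecast of 19.0 kcal/mol for the barrier in electronic energy above the separated molecules at ωB97M-V/def2-TZVP//B3LYP-D3(BJ)/def2-SVP in the gas phase lies 2.2 kcal/mol under the calculated value. The step ends with a reaction energy in electronic energy between the separate, relaxed molecules of the two sides at ωB97M-V/def2-TZVP//B3LYP-D3(BJ)/def2-SVP in the gas phase that comes to -31.9 kcal/mol. The blind forecast of -27.0 kcal/mol for the reaction energy in electronic energy between the separate, relaxed molecules of the two sides at ωB97M-V/def2-TZVP//B3LYP-D3(BJ)/def2-SVP in the gas phase lies 4.9 kcal/mol over the calculated value.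

The same saddle point carries other numbers as the kind of energy changes. Zero-point energy is the vibrational energy that a molecule keeps even in its lowest state. With it included the calculation gives a 22.2 kcal/mol barrier in electronic energy with zero-point energy above the separated molecules at ωB97M-V/def2-TZVP//B3LYP-D3(BJ)/def2-SVP in the gas phase. The thermal step comes next: going from electronic energy to enthalpy at B3LYP-D3(BJ)/def2-SVP in the gas phase moves the barrier, counted from the separated molecules, by 0.5 kcal/mol, which counts as about the same. For the free energy, going from electronic energy to free energy (harmonic, 1 atm) at B3LYP-D3(BJ)/def2-SVP in the gas phase raises the barrier, counted from the separated molecules, by 12.8 kcal/mol. Treating the low modes differently yields a 35.1 kcal/mol barrier in free energy (low modes after Grimme, 1 atm) above the separated molecules at ωB97M-V/def2-TZVP//B3LYP-D3(BJ)/def2-SVP in the gas phase. Changing the standard state of the harmonic value leaves a 32.1 kcal/mol barrier in free energy (harmonic, 1 M) above the separated molecules at ωB97M-V/def2-TZVP//B3LYP-D3(BJ)/def2-SVP in the gas phase.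

The remaining choice is the starting point of the count. The two partners form a complex on their way to the saddle point, and from there the computed climb is a 25.5 kcal/mol barrier in electronic energy above the complex of the two partners at ωB97M-V/def2-TZVP//B3LYP-D3(BJ)/def2-SVP in the gas phase.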